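`O=c1o[cH:9][cH:7][cH:8][c:5]1C(F)(F)F.FC(F)(F)[C:2]#[CH:6]>>O=C1O[C@@H:9]2[CH:7]=[CH:8][C@@:5]1(C(F)(F)F)[C:2](C(F)(F)F)=[CH:6]2`

`O=c1o[cH:9][cH:7][cH:8][c:5]1C(F)(F)F.c1coc([C:2]#[CH:6])c1>>O=C1O[C@H:9]2[CH:7]=[CH:8][C@:5]1(C(F)(F)F)[C:2](c1ccco1)=[CH:6]2`

The two reactions shown share their class: either one, taken from left to right as drawn, is a Diels-Alder reaction of a 2-pyrone with an alkyne.

The trifluoromethyl member and the 2-furyl member start from the same pyrone, a six-membered ring with a ring oxygen, a carbonyl group and a trifluoromethyl group on C5. Its partner on the left-hand side is a terminal alkyne, with hydrogen on C6 and the group that varies on C2. The right-hand side of each reaction is a single bicyclic molecule. Two bonds form in both reactions: C5-C2 joins one alkyne carbon to the pyrone carbon that bears the trifluoromethyl group, and C9-C6 joins the other alkyne carbon to the ring carbon bonded to the ring oxygen. No bond is gone altogether; the remaining changes are changes of bond type. C2-C6 is triple on the left and double on the right. C5-C8 and C7-C9 each drop to a single bond, and C8-C7 rises to a double bond. C5 and C9 end up joined by three two-atom bridges: the ester unit, C8-C7 and C2-C6. The one change between the members is the group on C2: a trifluoromethyl group in the trifluoromethyl member, and in the 2-furyl member a 2-furyl group, bonded through the furan carbon next to the furan oxygen. On both sides this group stands directly on C2, an atom whose bonds change: an alkyne carbon on the left, an alkene carbon bonded to C5 on the right.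

Both reaction energies are defined alike: the difference between the separate, relaxed molecules of the two sides, with the left-hand side subtracted; the four reaction energies are electronic energies, computed at B3LYP-D3(BJ)/def2-SVP; the same structures, those optimised in the gas phase, are used in both media; a difference of 1.0 kcal/mol or less is too close to call; above that, the lower reaction energy is the more negative or less positive one.

The trifluoromethyl member has a reaction energy of -39.7 kcal/mol in the gas phase, the 2-furyl member one of -35.5 kcal/mol; the two differ by 4.2 kcal/mol, with the trifluoromethyl member the lower.

In a conductor-like polarizable continuum model of toluene the reaction energy of the trifluoromethyl member is -38.7 kcal/mol and that of the 2-furyl member -34.2 kcal/mol; the two differ by 4.5 kcal/mol, with the trifluoromethyl member the lower.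

The difference, the 2-furyl member's reaction energy less the trifluoromethyl member's, is what a formal exchange would cost or give: the 2-furyl member's reaction forwards together with the trifluoromethyl member's backwards.

On going from the gas phase to the conductor-like model of toluene the reaction energy of the trifluoromethyl member shifts by +1.0 kcal/mol, the one of the 2-furyl member by +1.3 kcal/mol; with its sign, the difference is +4.2 kcal/mol before and +4.5 kcal/mol after the change, 0.3 kcal/mol apart.

The count for this class covers 533 pairs built from 315 reactions: this change of medium shifts a reaction energy by 1.1 kcal/mol and the difference within a pair by 0.3 kcal/mol, median sizes; in eight pairs out of ten the difference changes by at most 0.5 kcal/mol; ranking is possible in the gas phase for 414 pairs: in the conductor-like model of toluene the ranking comes out the same in 395, opposite in none, too close to call in 19; this pair is part of that count.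

In the case of one more pair from this class, take the difference as it stands in the gas phase and use that value in the conductor-like model of toluene: eight pairs out of ten stay within 0.5 kcal/mol; in 395 of the 414 ranked pairs the lower member stays the same; for a single reaction energy the median shift is 1.1 kcal/mol, two times the difference's 0.3 kcal/mol or more; the counts compare one setting with the other and give no verdict on the continuum model.

Held against that rule, this pair's difference changes by 0.3 kcal/mol, within the rule's 0.5 kcal/mol; and the trifluoromethyl member keeps the lower reaction energy from the gas phase to the conductor-like model of toluene.

How often such an estimate holds was counted on some computed cases of the class; for further cases it may hold less often.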